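How high is the barrier when this oxygen-bridged ring splits into two molecules, and how much does the answer depend on the calculation?

Begin with the groups on the reacting atoms in the reaction as drawn, `COC(=O)[C:2]1=[C:4](C(=O)N(C)C)[C@@H:9]2O[C@H:7]1[CH:5]=[CH:8]2>>COC(=O)[C:2]#[C:4]C(=O)N(C)C.o1[cH:9][cH:8][cH:5][cH:7]1`: C2 bears a methyl ester group, C4 bears a dimethylamide group, and these two carbons share a double bond. The step drawn here, read from left to right, is a retro-Diels-Alder loss of an alkyne from a 7-oxanorbornadiene to a furan.

The reactant is a six-membered carbon ring with an oxygen bridge across it. Going round the ring from C2, you meet C4, C9, C8, C5 and C7, and then C2 again. C9 and C7 are the two bridgehead carbons, and each carries one hydrogen and the bridging oxygen. C9 is also bonded to C4 and C8, while C7 is also bonded to C2 and C5. C5 and C8 each carry one hydrogen and share the other double bond of the ring. C2 and C4 carry no hydrogen.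

Two bonds break: C9-C4 and C7-C2. These are the ring bonds that tie the two substituted carbons to the bridgeheads. The oxygen keeps both of its carbon-oxygen bonds. C2-C4 rises to a triple bond, which makes the alkyne, with the ester group on C2 and the dimethylamide group on C4. C9-C8 and C5-C7 each rise to a double bond, and C8-C5 drops to a single bond. The new furan is a five-membered ring of the oxygen and four carbons, C9, C8, C5 and C7, each carbon bearing its one hydrogen.

The geometries come from B3LYP-D3(BJ)/def2-SVP; the barriers, electronic energies in the gas phase, count from the reactant at its lowest located minimum. At B3LYP-D3(BJ)/def2-SVP this step's barrier is 34.1 kcal/mol, at B3LYP-D3(BJ)/def2-TZVP 31.8 kcal/mol: a move by -2.3 kcal/mol. The 153 steps of its class computed alike show -1.6 kcal/mol in the median for that change, eight of ten between -2.4 kcal/mol and -1.2 kcal/mol: this step lies inside that span. In eight of ten or more of these steps the class's median, added to the barrier at B3LYP-D3(BJ)/def2-SVP, gave the barrier at B3LYP-D3(BJ)/def2-TZVP to within 0.8 kcal/mol: on a next step of the class computed alike allow for that much. For this step the sum is 32.5 kcal/mol and the barrier at B3LYP-D3(BJ)/def2-TZVP 31.8 kcal/mol: 0.7 kcal/mol apart, within the allowance. On the same geometries the more reliable ωB97M-V/def2-TZVP gives this step a barrier of 40.1 kcal/mol.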